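Start with the drawing: `COc1ccc([N+:2](=[CH2:9])[C-:8](C#N)[C:4](C)=[O:3])cc1>>COc1ccc([N:2]2[CH2:9][O:3][C:4](C)=[C:8]2C#N)cc1`. What sits on the reacting atoms? N2 carries the positive formal charge, an aryl ring with a methoxy group on it, and a double bond to the methylene end, C9. Its other neighbour, C8, carries the negative formal charge and two groups: a cyano group and an acetyl group, whose carbonyl carbon is C4 and whose oxygen is O3.

The step drawn here, read from left to right, is a ring closure of an acyl azomethine ylide to a 4-oxazoline.

Now, which bonds have to change? You need one new bond: C9-O3 forms. The product as drawn holds a five-membered ring. The drawing also moves the double bonds around it: N2-C9 drops to a single bond, C4-O3 drops to a single bond, and C8-C4 rises to a double bond.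

By bond order is meant the Wiberg bond order in the IAO basis, by charge the IAO charge, at B3LYP-D3(BJ)/def2-SVP. With those terms in hand, ask yourself three things. How far has the new bond come at the saddle point? Where do the neighbouring bonds stand there? And what happens to the charges on the two atoms being joined?

Take the new bond. The calculation finds C9-O3 measuring 2.03 Å at the transition state, with C9-O3 measuring 1.45 Å at the product end of the path. In terms of bonding, the saddle point has a C9-O3 bond order of 0.38 at the transition state, and C9-O3 has made 34% of its change in bond order. Around the ring, you see an N2-C9 bond order of 1.41, a C4-O3 bond order of 1.45 and a C8-C4 bond order of 1.34.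

What about the charges? At the start you have a charge of -0.19 e on C9 at the reactant end of the path and a charge of -0.47 e on O3. At the saddle point you find a charge of -0.03 e on C9 at the transition state and a charge of -0.43 e on O3.

Where does this point lie between the two ends? The saddle point is early, and along the path the bonds change in one stage.

How high is the climb, then? Energies are given in electronic energy at ωB97M-V/def2-TZVP//B3LYP-D3(BJ)/def2-SVP in the gas phase and a barrier is counted from the reactant at its lowest located minimum, unless something else is named. The calculation gives the step a barrier that comes to 5.3 kcal/mol above the reactant at its lowest located minimum, in electronic energy at ωB97M-V/def2-TZVP//B3LYP-D3(BJ)/def2-SVP in the gas phase. And where does the step end? The closed ring lies at the end of the path, with a reaction energy that comes to -11.6 kcal/mol between the reactant and the product, each at its lowest located minimum, in electronic energy at ωB97M-V/def2-TZVP//B3LYP-D3(BJ)/def2-SVP in the gas phase.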